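`c1ccc([C:7](c2ccccn2)=[CH:3][CH2:8][N:9]=[N+:5]=[N-:4])nc1`

Two pyridine rings stand on C7, each joined through the ring carbon next to its nitrogen, and an azide stands on C8, at the other end of a three-carbon chain: `c1ccc([C:7](c2ccccn2)=[CH:3][CH2:8][N:9]=[N+:5]=[N-:4])nc1>>c1ccc([C:7](c2ccccn2)([N:4]=[N+:5]=[N-:9])[CH:3]=[CH2:8])nc1`. As drawn, from left to right, this step is a [3,3]-sigmatropic shift of an allylic azide (Winstein rearrangement). C7 carries no hydrogen: its neighbours are the two ring carbons and C3, which is joined to it by the double bond. C3 carries one hydrogen and links the alkene to C8. C8 is a methylene carbon with two hydrogens, and it bears the azide through N9. The azide is a chain of three nitrogens: N9 is the one joined to carbon in the reactant, N5 stands in the middle with a formal plus charge, and N4 is the free end with a formal minus charge. The reacting atoms make one unbranched chain of six, running C7, C3, C8, N9, N5, N4. Its two end atoms become bonded: N4-C7 forms. Inside the chain, N9-C8 breaks. Between them, C3-C7 drops to a single bond and C8-C3 rises to a double bond. The product is a tertiary azide: C7 bears N4 and has no double bond, C3 and C8 make a vinyl group with a methylene end, and N9 is the free end of the azide, bearing the formal minus charge. In this class one molecule passes through the saddle point; its barriers here are measured from the reactant at its lowest located minimum, at B3LYP-D3(BJ)/def2-SVP, gas phase, on that level's own geometries and harmonic frequencies. Vibrations keep half a quantum each even at absolute zero: the zero-point energy; its change on the way to the saddle point goes into the barrier. This step's barrier: 26.9 kcal/mol in electronic energy, 25.2 kcal/mol with zero-point energy; the correction is -1.7 kcal/mol. Four in five of 71 counted steps of the class show a correction from -1.6 kcal/mol to -1.1 kcal/mol, median -1.4 kcal/mol; this step's correction lies under that range. With 1.4 kcal/mol taken off, the electronic barrier met the barrier with zero-point energy within 0.3 kcal/mol in at least four of five counted steps; the same serves for a further step of the class. 26.9 kcal/mol less 1.4 kcal/mol leaves 25.5 kcal/mol; computed: 25.2 kcal/mol; the gap, 0.3 kcal/mol, lies inside the margin; the margin is the longer of that range's two sides from the median, so a step beyond the end nearer the median can still lie inside it.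

How often such an estimate holds was counted on some computed cases of the class; for further cases it may hold less often.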